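`C/[C:2](N)=[CH:8]\[C:1](=O)[CH2:6]C`

Two bonds carry this step: C6-C2 forms and C6-C1 breaks. The reaction is `C/[C:2](N)=[CH:8]\[C:1](=O)[CH2:6]C>>C[C:2](N)([CH:8]=[C:1]=O)[CH2:6]C`. C6 is the methylene carbon of the ethyl group. In the reactant it is bonded to the carbonyl carbon C1; in the product it is bonded to C2.

What sits around these atoms? C1 bears the carbonyl oxygen and is bonded to C8. C2 bears a methyl group and an amino group and is drawn with a double bond to C8. In the product C2 has four single bonds, C2-C8 drops to a single bond, and C1-C8 rises to a double bond, so that C8, C1 and the oxygen make up a ketene unit.

What shape does the saddle point have? C6 is held between C1 and C2, and C8 bridges these two, so the reacting atoms C6, C1, C8 and C2 form a ring of four.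

How long are the two bonds to C6 there? The calculation gives lengths of 2.28 Å for C6-C2 and 2.06 Å for C6-C1 at the transition state.

How much bonding do these lengths stand for? A word on terms: by bond order is meant the Wiberg bond order in the IAO basis, by charge the IAO charge, at B3LYP-D3(BJ)/def2-SVP on the data set's geometries. The calculation gives a C6-C2 bond order of 0.31 at the transition state and a C6-C1 bond order of 0.42. On the share of its change that each has made: C6-C2 has made 32% of its change in bond order, and C6-C1 has made 57% of its change in bond order.

What of the two bonds to C8? For these the calculation gives a C1-C8 bond order of 1.54 and a C2-C8 bond order of 1.04.

How is charge spread over the ethyl carbon and its two partners? The calculation finds C6 with a charge of -0.39 e, C1 with a charge of 0.37 e and C2 with a charge of 0.28 e.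

Does the saddle point look like the reactant or like the product? By the calculation, the two forming and breaking bonds have made 44% of their change in bond order on average at the transition state, and the saddle point is central.

Now the energies, and a convention for them: what follows is electronic energy at B3LYP-D3/TZVP in the gas phase wherever nothing else is named, with each barrier counted from the reactant as the data set optimised it on its own. The energies are the RGD1 data set's own, at B3LYP-D3/TZVP; the set assigned the saddle point to this reaction with a trained classifier and reports no path followed from it at a DFT level; bond orders and charges are ours, at B3LYP-D3(BJ)/def2-SVP on the data set's geometries.

How high is the climb for shifting an ethyl group across a ring of four? The calculation gives a 72.1 kcal/mol barrier in electronic energy at B3LYP-D3/TZVP in the gas phase (above the reactant as the data set optimised it on its own).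

How do the two sides compare? The calculation gives a reaction energy of 18.3 kcal/mol in electronic energy at B3LYP-D3/TZVP in the gas phase (between the molecules of the two sides, each as the data set optimised it on its own).

And the way back, with the ethyl group returned to C1? For that the calculation gives a reverse barrier of 53.8 kcal/mol in electronic energy at B3LYP-D3/TZVP in the gas phase (above the product as the data set optimised it on its own).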